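A: In `CCC(=O)[N:7]=[S@:4](C)[CH:8](C)[CH3:1]>>CCC(=O)[NH:7][S:4]C.C[CH:8]=[CH2:1]`, the sulfur S4 bears a methyl group, a double bond to N7 and the isopropyl carbon C8, while N7 bears a propanoyl group. C8 carries a methyl group and the methyl carbon C1, and H1 sits on C1.

B: Which bonds have to change?

A: The H1-N7 bond forms, H1-C1 breaks, C8-S4 breaks, S4-N7 drops to a single bond, and C1-C8 rises to a double bond.

B: What do we call that?

A: The step drawn here, read from left to right, is a syn elimination of a sulfilimine over five centres, the nitrogen taking the beta hydrogen, giving an alkene and a sulfenamide.

B: How hard would that look from the structures alone?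

A: The secondary C8 should hold a weakened carbon-sulfur bond, and that should help the step. The forecaster reasoned that the propanoyl group would make N7 a weaker internal base, which should raise the barrier.

B: And the energy balance?

A: The forecaster argued that the acyl group would stabilise the product, and it judged the weak sulfur-nitrogen linkage cheap to give up. It expected a step running downhill.

B: Now the calculation. What is the convention?

A: The setting, unless another is named: electronic energy, ωB97M-V/def2-TZVP//B3LYP-D3(BJ)/def2-SVP, the gas phase, with a barrier measured from the reactant at its lowest located minimum.

B: How high is the saddle point?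

A: The step has a 34.1 kcal/mol barrier above the reactant at its lowest located minimum, in electronic energy at ωB97M-V/def2-TZVP//B3LYP-D3(BJ)/def2-SVP in the gas phase. The blind forecast of 28.0 kcal/mol for the barrier in electronic energy above the reactant at its lowest located minimum at ωB97M-V/def2-TZVP//B3LYP-D3(BJ)/def2-SVP in the gas phase lies 6.1 kcal/mol under the calculated value.

B: Add the vibrational terms, one at a time.

A: The zero-point correction brings a 30.3 kcal/mol barrier above the reactant at its lowest located minimum, in electronic energy with zero-point energy at ωB97M-V/def2-TZVP//B3LYP-D3(BJ)/def2-SVP in the gas phase. Next comes a 30.2 kcal/mol barrier above the reactant at its lowest located minimum, in enthalpy at ωB97M-V/def2-TZVP//B3LYP-D3(BJ)/def2-SVP in the gas phase.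

B: And what is the free energy of activation?

A: It is the height of the saddle point that enters the rate of the step, with the thermal motion of the molecules counted in. The harmonic treatment yields a 29.7 kcal/mol barrier above the reactant at its lowest located minimum, in free energy (harmonic, 1 atm) at ωB97M-V/def2-TZVP//B3LYP-D3(BJ)/def2-SVP in the gas phase. A change of standard state yields a 29.7 kcal/mol barrier above the reactant at its lowest located minimum, in free energy (harmonic, 1 M) at ωB97M-V/def2-TZVP//B3LYP-D3(BJ)/def2-SVP in the gas phase.

B: And the low modes?

A: Their treatment brings a 30.0 kcal/mol barrier above the reactant at its lowest located minimum, in free energy (low modes after Grimme, 1 atm) at ωB97M-V/def2-TZVP//B3LYP-D3(BJ)/def2-SVP in the gas phase. The other standard state then brings a 30.0 kcal/mol barrier above the reactant at its lowest located minimum, in free energy (low modes after Grimme, 1 M) at ωB97M-V/def2-TZVP//B3LYP-D3(BJ)/def2-SVP in the gas phase.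

B: Is there a second place to count from?

A: The minimum at the reactant end of the path is a starting point of its own. From there the climb comes out as a 33.7 kcal/mol barrier above the minimum at the reactant end of the path, in electronic energy at ωB97M-V/def2-TZVP//B3LYP-D3(BJ)/def2-SVP in the gas phase.

B: Where does the step lead?

A: The step has a reaction energy that comes to -3.0 kcal/mol between the minima at the two ends of the path, in electronic energy at ωB97M-V/def2-TZVP//B3LYP-D3(BJ)/def2-SVP in the gas phase. The same path has a reaction energy that comes to -9.2 kcal/mol between the minima at the two ends of the path, in electronic energy at B3LYP-D3(BJ)/def2-SVP in the gas phase. The separate molecules have a reaction energy that comes to 2.4 kcal/mol between the separate, relaxed molecules of the two sides, in electronic energy at ωB97M-V/def2-TZVP//B3LYP-D3(BJ)/def2-SVP in the gas phase. The blind forecast of -7.0 kcal/mol for the reaction energy in electronic energy between the separate, relaxed molecules of the two sides at ωB97M-V/def2-TZVP//B3LYP-D3(BJ)/def2-SVP in the gas phase lies 9.4 kcal/mol under the calculated value.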